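What changes, bond by bond, across `C1COC([C@@H:8]2O[CH2:6][CH:9]=[CH:5]2)O1>>C1COC([c:8]2o[cH:6][cH:9][cH:5]2)O1.[H][H]`, and what does the calculation give for its two sides? The bond H8-H6 has to be made, and the bonds H8-C8 and C6-H6 have to be broken. As drawn, from left to right, this step is a loss of dihydrogen from a five-membered ring (a 1,4-elimination across the ring). The left side is a single molecule, the dihydrofuran `[CH:9]1=[CH:5][C@H:8](C2OCCO2)O[CH2:6]1`, a five-membered ring with one oxygen and with its one carbon-carbon double bond at C5-C9. The right side holds two molecules, the furan `[cH:9]1[cH:6]o[c:8](C2OCCO2)[cH:5]1` and dihydrogen `[H][H]`. C8 is a stereocentre as drawn: it bears H8 as its one hydrogen, and it also bears a dioxolane group, a saturated five-membered ring with two oxygens, attached through the carbon that stands between those oxygens. C6 is a methylene carbon, and H6 is one of its two hydrogens. With H8 gone, C8 has no hydrogen and is a stereocentre no longer, and the furan bears the dioxolane group at C8. With H6 gone, C6 keeps one hydrogen. Within the ring, C5-C9 drops to a single bond, while C8-C5 and C9-C6 each rise to a double bond, as a Kekulé drawing of the furan shows. A reaction energy here is the product side's energy less the reactant side's, taken between the separate, relaxed molecules of the two sides; in this class one molecule becomes two; geometries, harmonic frequencies and energies are all computed at B3LYP-D3(BJ)/def2-SVP in the gas phase. For this step the calculation gives a reaction energy of 15.0 kcal/mol in electronic energy and of 7.1 kcal/mol with zero-point energy: its correction is -7.9 kcal/mol. Splitting one molecule into two turns some vibrations into free motion; each vibration holds zero-point energy even at absolute zero, and the product side carries less of that energy. Whatever the class, over 8,144 computed steps in which one molecule becomes two, the largest with 24 non-hydrogen atoms, the correction has a median of -3.8 kcal/mol, and four in five lie between -5.0 kcal/mol and -2.4 kcal/mol; where no class is known, take 3.8 kcal/mol off the electronic reaction energy and keep a margin of 1.4 kcal/mol. Counting this class alone, 210 steps give a median correction of -7.7 kcal/mol, four in five between -8.9 kcal/mol and -7.6 kcal/mol; the step told here stands inside that range. On a further step of the class the estimate of the reaction energy with zero-point energy is its electronic reaction energy less 7.7 kcal/mol, give or take 1.2 kcal/mol, as far as that range reaches from the median; neither margin says how accurate a reaction energy is at this level: each measures the spread of the correction. Worked on this step, the rule by the count of molecules gives 11.2 kcal/mol; computed: 7.1 kcal/mol; 4.1 kcal/mol apart, outside the count's margin of 1.4 kcal/mol. With the class's median instead, 15.0 kcal/mol less 7.7 kcal/mol makes 7.3 kcal/mol, 0.2 kcal/mol away from the computed 7.1 kcal/mol, inside the class's margin of 1.2 kcal/mol; of the two the class's rule lands nearer.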